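Start with what sits on the reacting atoms. The dipole `C=C[C:8]#[N+:3][O-:5]` carries a vinyl group on C8, which is triply bonded to N3, and N3 bears the oxide oxygen O5. The alkene partner `CO[C:1]1=[CH:9]CCC1=O` is a five-membered ring ketone whose ring double bond is C1-C9. C1 holds a methoxy group and is joined to the carbonyl carbon, while C9 holds a hydrogen and a ring methylene. Two bonds form, C8-C1 and O5-C9, and the product `C=C[C:8]1=[N:3][O:5][C@@H:9]2CCC(=O)[C@:1]12OC` has a new five-membered ring fused to the old one, with four non-hydrogen substituents on C1.

The forecaster reasoned that trading two pi bonds for two sigma bonds should release a great deal of energy. It thought that the fully substituted centre at C1 would take something away from that release. The forecaster expected the vinyl group to make the dipole slightly less reactive. It reasoned that the barrier should lie somewhat above that of the simplest alkenes, since the methoxy and ketone groups push and pull on the double bond.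

Before any energy, the convention: energies are given in electronic energy at ωB97M-V/def2-TZVP//B3LYP-D3(BJ)/def2-SVP in the gas phase, unless something else is named, and a barrier is counted from the separated molecules. For the saddle point, where the reacting atoms close a ring of five, the calculation gives a barrier of 14.7 kcal/mol in electronic energy above the separated molecules at ωB97M-V/def2-TZVP//B3LYP-D3(BJ)/def2-SVP in the gas phase. On the height of that climb, the blind forecast of 14.0 kcal/mol for the barrier in electronic energy above the separated molecules at ωB97M-V/def2-TZVP//B3LYP-D3(BJ)/def2-SVP in the gas phase lies 0.7 kcal/mol under the calculated value and counts as a hit. The product side comes out with a reaction energy of -43.1 kcal/mol in electronic energy between the separate, relaxed molecules of the two sides at ωB97M-V/def2-TZVP//B3LYP-D3(BJ)/def2-SVP in the gas phase. The blind forecast of -44.0 kcal/mol for the reaction energy in electronic energy between the separate, relaxed molecules of the two sides at ωB97M-V/def2-TZVP//B3LYP-D3(BJ)/def2-SVP in the gas phase lies 0.9 kcal/mol under the calculated value and counts as a hit.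

The same saddle point can be quoted from another starting point. The two partners can meet in a complex, and from there the computed figure is a barrier of 23.1 kcal/mol in electronic energy above the complex of the two partners at ωB97M-V/def2-TZVP//B3LYP-D3(BJ)/def2-SVP in the gas phase. With the method used for the geometries, counted from the complex of the two partners the barrier in electronic energy at B3LYP-D3(BJ)/def2-SVP in the gas phase is 11.1 kcal/mol higher than counted from the separated molecules. One caution: in a basis of this size each partner borrows the other's basis functions once the two are close, which lowers the complex and the transition state by a few kcal/mol against the separated molecules (basis-set superposition).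

Next comes the choice of method on fixed structures: on the geometries optimised at B3LYP-D3(BJ)/def2-SVP, the saddle point's and those of the minima on both sides, the barrier in electronic energy above the separated molecules in the gas phase comes to 10.0 kcal/mol at B3LYP-D3(BJ)/def2-SVP, 15.4 kcal/mol at M06-2X/6-311+G(d,p), 10.3 kcal/mol at PBE0-D3(BJ)/def2-SVP, 15.8 kcal/mol at ωB97X-D/6-311+G(d,p) and 14.7 kcal/mol at ωB97M-V/def2-TZVP. Set against the geometry's own method, going from B3LYP-D3(BJ)/def2-SVP to PBE0-D3(BJ)/def2-SVP//B3LYP-D3(BJ)/def2-SVP, in electronic energy in the gas phase, moves the barrier, counted from the separated molecules, by 0.3 kcal/mol, which counts as about the same. For a second functional, going from B3LYP-D3(BJ)/def2-SVP to M06-2X/6-311+G(d,p)//B3LYP-D3(BJ)/def2-SVP, in electronic energy in the gas phase, raises the barrier, counted from the separated molecules, by 5.4 kcal/mol. Finally, going from B3LYP-D3(BJ)/def2-SVP to ωB97X-D/6-311+G(d,p)//B3LYP-D3(BJ)/def2-SVP, in electronic energy in the gas phase, raises the barrier, counted from the separated molecules, by 5.8 kcal/mol.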